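On seeing the structures, the forecaster thought of an intramolecular shift of a saturated carbon between two neighbouring atoms. The drawn reaction is `C1O[CH2:9][C@@H:2]2[C@H]1[NH:4]2>>C1O[CH2:9][NH+:4]2[C@@H]1[CH-:2]2`. In the reactant `C1O[CH2:9][C@H:2]2[NH:4][C@@H]12` an oxygen-containing five-membered ring is fused to a three-membered ring that holds N4 and C2. Two bonds change: C9-C2 breaks and C9-N4 forms. The reacting atoms C9, C2 and N4 make a ring of three atoms at the transition state. In the product `[CH-:2]1[C@@H]2CO[CH2:9][NH+:4]12` N4 is drawn with a positive formal charge and C2 with a negative one.

The forecaster reasoned that a neutral closed-shell molecule would be turned into a charge-separated species. It reasoned that the negative charge would rest on a ring carbon with no neighbouring group to take it up. The forecaster judged that the oxygen next to the migrating carbon would offer no help to the charged centres. The product was therefore expected to stand high above the reactant in enthalpy, and the transition state was expected to be late. The forecaster argued that the carbon-carbon bond should be stretched a long distance at the saddle point, and that the carbon-nitrogen bond should already be approaching its final contact. It expected the triangle of bridging atoms to be awkward to reach, and it guessed a barrier of corresponding height.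

The geometry comes next. The calculation gives a C9-C2 distance of 1.52 Å in the reactant as the data set optimised it and a C9-N4 distance of 1.49 Å in the product as the data set optimised it. At the saddle point the calculation places C9-N4 at 1.96 Å and C9-C2 at 2.24 Å at the transition state, and the vibrational analysis gives a single imaginary frequency of 823i cm-1.

How far has each bond come? For what follows, the bond orders are of Wiberg's kind, in the IAO basis and the charges are IAO charges, at B3LYP-D3(BJ)/def2-SVP on the data set's geometries. The calculation gives a bond order of 0.42 for C9-N4 at the transition state and a bond order of 0.31 for C9-C2. On the share of each bond's change: C9-N4 has made 43% of its change in bond order, and C9-C2 has made 70% of its change in bond order. At the transition state, C9-N4 is less advanced than C9-C2. On the mean of the two: the two forming and breaking bonds have made 57% of their change in bond order on average at the transition state.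

The charges speak to the charge separation that the drawn product displays. The calculation gives C2 with a charge of -0.05 e in the reactant as the data set optimised it and N4 with a charge of -0.42 e. At the saddle point it gives C2 with a charge of -0.39 e at the transition state, C9 with a charge of 0.12 e and N4 with a charge of -0.36 e.

The energies remain. For these, the level is B97-D3/def2-mSVP in the gas phase and the energies are given in enthalpy, unless something else is named; a barrier is counted from the reactant as the data set optimised it. The energies at B97-D3/def2-mSVP are those of the data set of Grambow, Pattanaik and Green; the set checked that the motion of the imaginary mode fits the bonds that change and reports no path followed down from the saddle point; bond orders, charges and any energy named at B3LYP-D3(BJ)/def2-SVP are ours, on the data set's geometries. The calculation gives a 102.9 kcal/mol barrier in enthalpy at B97-D3/def2-mSVP in the gas phase (above the reactant as the data set optimised it). Between the two sides it gives a reaction energy of 56.3 kcal/mol in enthalpy at B97-D3/def2-mSVP in the gas phase (between the two sides as the data set optimised them). For the back reaction it gives a 46.6 kcal/mol reverse barrier in enthalpy at B97-D3/def2-mSVP in the gas phase (above the product as the data set optimised it).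

The guesses can now be taken item by item. On the forming bond, the blind forecast of 1.95 Å for C9-N4 at the transition state came out 0.01 Å too short, which counts as a hit. On the breaking bond, the forecast of 2.15 Å for C9-C2 came out 0.09 Å too short, which counts as a hit. On the character of the saddle point, the blind forecast that the transition state would be late does not hold: the transition state is central. On the height of the barrier, the blind forecast of 66.0 kcal/mol for the barrier in enthalpy at B97-D3/def2-mSVP in the gas phase (above the reactant as the data set optimised it) came out 36.9 kcal/mol too low.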